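Notes on one step, structures first. The partners are `O=C(C(F)(F)F)[C:4]#[N+:5][S-:8]` and `CO[C@H](C)[CH:7]=[O:6]`. On the sulfur-bearing partner, C4 carries a carbonyl group, and that carbonyl carbon in turn carries a trifluoromethyl group. C4 is triple-bonded to N5, N5 has the formal plus charge, and S8, bonded to N5, has the formal minus charge. Those two charges cancel, and the other partner has no formal charges at all. On that other partner, C7 is a carbonyl carbon with one hydrogen, double-bonded to O6. Next to C7 sits a stereocentre with a methoxy group and a methyl group on it.

As drawn, these go to `CO[C@H](C)[C@H:7]1[C:4](C(=O)C(F)(F)F)=[N:5][S:8][O:6]1`. That product holds a five-membered ring. Going round it: C7, C4, N5, S8, O6, and back to C7. The carbonyl group with its trifluoromethyl group stays on C4, and the stereocentre with its methoxy group stays on C7, which is itself a new stereocentre as drawn. O6 ends up bonded to C7 and S8, N5 ends up bonded to C4 and S8, and the product as drawn has no formal charges.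

Two bonds form, C4-C7 and S8-O6. C4-N5 drops to a double bond and C7-O6 drops to a single bond.

As drawn, from left to right, this step is a 1,3-dipolar cycloaddition of a nitrile sulfide to a carbonyl group. This way round is computed here as a rival to the other one; whether partners of these two kinds take it in an experiment is not said here.

What follows is electronic energy at B3LYP-D3(BJ)/def2-SVP in the gas phase wherever nothing else is named, with each barrier counted from the complex of the two partners. By bond order is meant the Wiberg bond order in the IAO basis. The path runs in one stage.

Where does the transition state lie? The transition state lies at 48% of the stretch of the path in which the bonds change. How high is it? The calculation finds a barrier in electronic energy above the complex of the two partners at B3LYP-D3(BJ)/def2-SVP in the gas phase that comes to 17.5 kcal/mol, next to a barrier in electronic energy above the complex of the two partners at ωB97M-V/def2-TZVP//B3LYP-D3(BJ)/def2-SVP in the gas phase that comes to 17.0 kcal/mol.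

What are the lengths and bond orders around the top of the climb, at C4 with C7 and at S8 with O6? 49% into the stretch of the path in which the bonds change, the electronic energy at B3LYP-D3(BJ)/def2-SVP in the gas phase stands at 17.7 kcal/mol above the complex of the two partners; C4-C7 is 1.94 Å long (bond order 0.47), S8-O6 is 2.42 Å long (0.30).

How far have the two forming bonds come at the transition state, taken as a pair? The two forming bonds have made 40% of their change in bond order at the transition state, on average: by that measure (under 40% early, over 60% late) it is central; where it lies on the way, in per cent of the stretch, is another measure.

What do C4 with C7 and S8 with O6 look like toward the product side? 98% into the stretch of the path in which the bonds change, the electronic energy at B3LYP-D3(BJ)/def2-SVP in the gas phase stands at 3.5 kcal/mol below the complex of the two partners; C4-C7 is 1.55 Å long (bond order 0.94), S8-O6 is 1.92 Å long (0.76). The point at 98% of that stretch is not the path's end: its energy stands 6.2 kcal/mol above the minimum at the product end of the path. The step comes with a reaction energy in electronic energy between the minima at the two ends of the path at B3LYP-D3(BJ)/def2-SVP in the gas phase that comes to -9.7 kcal/mol. On the same geometries the more reliable ωB97M-V/def2-TZVP gives this step a reaction energy of -26.0 kcal/mol.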